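We write the step on the board, `CCCc1c([C:7](CCC)=[O:5])nnc2nc(NC)nn12.[IrH+:4]<-1<-2<-3<-45(<-[NH2:3]CC[N:6]5S(=O)(C)=O)<-[cH]5[cH]4[cH]1[cH-]2[cH]53>>CCCc1c([C@H:7](CCC)[OH:5])nnc2nc(NC)nn12.[Ir+:4]<-1<-2<-3<-45([N:6](CC[NH:3]5)S(C)(=O)=O)<-[cH-]5[cH]1[cH]4[cH]3[cH]52`, and in the drawing C7-H4 and O5-H3 form, and Ir4-H4 and N3-H3 break. The step is the reduction of a carbonyl group by an iridium hydride and the amine bound beside it. We read the metal first: Ir4 carries H4, N3 carries H3, and N3 and N6 share a five-membered ring with Ir4. An arrow marks a ligand atom that lends electrons to the metal, and arrows from neighbouring carbons stand together for one side-on hold. The ligands of Ir4 at the start include cyclopentadienyl and a mesylated ethylenediamine, and the charges drawn on the metal and on its ring cancel, and the complex is neutral. On the other partner, C7 carries O5, a propyl group and a fused heteroaromatic pair of rings, one six-membered and one five-membered. The neural network potential OrbMol v2 provided both energies and geometries. The two molecules form one complex at the start and at the end.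

The forecaster had the drawing, the kind of step, the method and a note on the starting form, and no number. The forecaster pictured a concerted outer-sphere transfer, with the ketone staying off the metal, H3 held by O5 first and H4 moving to C7 through a six-membered ring of atoms. The mesyl group on N6 was taken to make the amine arm more acidic and to let N6 act as a weak electron sink, while the bare cyclopentadienyl ring left the hydride only moderately nucleophilic. The electron-poor fused ring was thought to activate the ketone and favour an early hydride transfer, with the propyl groups adding some crowding and the fused ring able to gain a stabilising contact with the cyclopentadienyl ring. Counting from a hydrogen-bonded pre-complex, the forecaster settled on a modest barrier and an asynchronous saddle, with the hydride leading and the proton following late. The forecaster set the new carbon-hydrogen and oxygen-hydrogen bonds against the lost metal hydride and nitrogen-hydrogen bonds, and judged that the unsaturated amido metal cost energy, leaving a result slightly uphill.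

Now we open the calculation and follow the hydrogens one at a time. In the first minimum Ir4-H4 is 1.59 Å, at the transition state 1.91 Å, and for Ir4-H4 at the transition state the forecast stood at 1.73 Å, 0.18 Å too short. Where does H4 land? C7-H4 is 1.21 Å at the saddle and 1.10 Å in the second minimum; for C7-H4 in the transition state the guess was 1.58 Å, 0.37 Å too long. What does H3 do meanwhile? In the first minimum N3-H3 is 1.02 Å, at the transition state 1.20 Å, and the angle N3-H3-O5 is 165° at the transition state. O5-H3 is 0.97 Å in the second minimum, and no length is given for O5-H3 at the saddle, where the method is less certain. At the transition state the hydride lies nearer to carbon than to the metal but still bridges both, and the proton is on the move. We turn to the heavy atoms. O5-C7 is 1.22 Å in the first minimum, 1.33 Å at the transition state and 1.42 Å in the second minimum. Ir4-N3 moves from 2.14 Å through 2.09 Å in the transition structure to 1.96 Å, and at the saddle point Ir4-N6 comes to 2.07 Å; it is 2.12 Å in the first minimum and 1.99 Å in the second minimum. In the arrangement computed, the aromatic ring on C7 faces the ring ligand of Ir4.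

The last stretch of our board is energy. OrbMol v2 was fitted to ωB97M-V/def2-TZVPD, and a small network taught at this level on like steps corrected the electronic energies. Zero-point energy is left out of the electronic energies, and a hydrogen moves in this step. The zero is the first minimum, with gas-phase electronic energy. We find a saddle point 22.5 kcal/mol above the start. Just one starting arrangement and conformer of the partners was followed. The forecast of 9.0 kcal/mol for the barrier proved 13.5 kcal/mol too low. Counted from the start, the final form is 4.5 kcal/mol higher, and on the end minus the start the forecaster gave 1.0 kcal/mol, which is 3.5 kcal/mol too low. The remaining steps of the cycle were not computed.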